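Start with what the drawing can vouch for, and leave the rest open for now. The 1,3-dioxolan-2-yl member runs as `C/[CH:6]=[CH:4]\[CH:7]=[CH2:5].C1COC([CH:9]=[O:1])O1>>C[C@@H:6]1[CH:4]=[CH:7][CH2:5][O:1][C@H:9]1C1OCCO1`. The diene `[CH2:5]=[CH:7]/[CH:4]=[CH:6]\C` recurs unchanged in all five members: a methyl group sits on C6, and the other end of the diene, C5, is a plain methylene. Its partner is an aldehyde, in which C9 carries one hydrogen and the group that varies, and O1 is the carbonyl oxygen on C9.

What has to happen in every member? C6-C9 forms and C5-O1 forms. C4-C7 rises to a double bond. C6-C4 drops to a single bond, C7-C5 drops to a single bond, and C9-O1 drops to a single bond. The ring at the transition state counts six atoms in all five members: C6, C4, C7, C5, O1 and C9. In the product `C[C@@H:6]1[CH:4]=[CH:7][CH2:5][O:1][C@H:9]1C1OCCO1` the methyl-bearing C6 and C9 are neighbours in that ring.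

What differs, then? Only the group on C9, one bond away from a reacting atom. Each of the five groups is attached through carbon, and what that carbon bears sorts them. In `O=CC1OCCO1` and `COC(C=O)OC` it bears two oxygens and a hydrogen: in the 1,3-dioxolan-2-yl member the two oxygens are tied into a five-membered ring, and in the dimethoxymethyl member each oxygen carries its own methyl. In `O=CC(F)F` it bears two fluorines and a hydrogen. In `O=Cc1ncco1` it is a ring atom of the oxazol-2-yl group, flanked by the ring oxygen and the ring nitrogen and double-bonded to that nitrogen. In `CC(=O)OCC=O` it is a methylene with a single oxygen, and that oxygen belongs to an ester group. Four members thus attach through a carbon with four single bonds, and one attaches through a carbon of an unsaturated ring.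

None of this gives the height of any barrier. What could one say from the drawings alone? The forecaster reasoned that the barrier would hang mainly on how electrophilic C9 was. The forecaster expected that the difluoromethyl member would have the lowest barrier, and it reasoned that two fluorines next to C9 would give the strongest pull. The forecaster expected that the oxazol-2-yl member would come next, and it reasoned that an electron-poor ring conjugated with the carbonyl would activate C9 well. The forecaster judged that the two members with two oxygens on the neighbouring carbon would follow, and it thought that their pull would be weaker than that of two fluorines. The forecaster argued that the 1,3-dioxolan-2-yl member should lie below the dimethoxymethyl member, and it reasoned that the tied-back ring would be more compact than two open methoxy arms. The forecaster expected that the acetoxymethyl member would have the highest barrier, and it reasoned that one oxygen next to C9 would give the weakest activation.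

That is an argument from structures, and it needs testing against a calculation. Any figure has to come with its terms: energies are given in electronic energy at ωB97M-V/def2-TZVP//B3LYP-D3(BJ)/def2-SVP in the gas phase and a barrier is counted from the separated molecules, unless something else is named. How high are the five barriers, then?

The blind forecast that the barriers would rise in the order the difluoromethyl member, the oxazol-2-yl member, the 1,3-dioxolan-2-yl member, the dimethoxymethyl member and the acetoxymethyl member does not hold: in rising order of the barrier in electronic energy above the separated molecules at ωB97M-V/def2-TZVP//B3LYP-D3(BJ)/def2-SVP in the gas phase: the difluoromethyl member, 23.0 kcal/mol; the 1,3-dioxolan-2-yl member, 24.1 kcal/mol; the dimethoxymethyl member, 26.0 kcal/mol, and the oxazol-2-yl member, 26.3 kcal/mol, about the same; the acetoxymethyl member, 27.4 kcal/mol. Across the five members, the calculation gives a range of 4.4 kcal/mol between the lowest and the highest value of the barrier in electronic energy above the separated molecules at ωB97M-V/def2-TZVP//B3LYP-D3(BJ)/def2-SVP in the gas phase in the series.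

What else changes from member to member? One quantity at a time is the safe way to ask, and the reaction energy comes next. In rising order of the reaction energy in electronic energy between the separate, relaxed molecules of the two sides at ωB97M-V/def2-TZVP//B3LYP-D3(BJ)/def2-SVP in the gas phase: the difluoromethyl member, -33.1 kcal/mol; the 1,3-dioxolan-2-yl member, -31.7 kcal/mol, and the dimethoxymethyl member, -31.1 kcal/mol, about the same; the oxazol-2-yl member, -27.9 kcal/mol, and the acetoxymethyl member, -27.6 kcal/mol, about the same. Does the reaction energy go along with the barrier here? Among the five members, in every pair that differs in both, the lower barrier in electronic energy above the separated molecules at ωB97M-V/def2-TZVP//B3LYP-D3(BJ)/def2-SVP in the gas phase goes with the lower reaction energy between the separate, relaxed molecules of the two sides; in two further pairs the barrier differs though the reaction energy does not.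

For the transition states, the bond orders are of Wiberg's kind, in the IAO basis and the charges are IAO charges, at B3LYP-D3(BJ)/def2-SVP. Where on the path does each saddle point stand? The transition state is central in all five members. How far have the new bonds come there, member by member? The two forming bonds have made 42% of their change in bond order on average at the transition state of the 1,3-dioxolan-2-yl member; the two forming bonds have made 42% of their change in bond order on average at the transition state of the dimethoxymethyl member. The two forming bonds have made 41% of their change in bond order on average at the transition state of the difluoromethyl member; the two forming bonds have made 44% of their change in bond order on average at the transition state of the oxazol-2-yl member; the two forming bonds have made 43% of their change in bond order on average at the transition state of the acetoxymethyl member.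

An average can hide an uneven pair, so the next thing to ask is how evenly the two new bonds change. The calculation assigns a synchronicity of 0.80 at the transition state of the 1,3-dioxolan-2-yl member, a synchronicity of 0.87 at the transition state of the dimethoxymethyl member and a synchronicity of 0.84 at the transition state of the difluoromethyl member. The two remaining members carry a synchronicity of 0.97 at the transition state of the oxazol-2-yl member and a synchronicity of 0.87 at the transition state of the acetoxymethyl member. Which of the two forming bonds has gone further in the 1,3-dioxolan-2-yl member? At the transition state of the 1,3-dioxolan-2-yl member, C5-O1 is less advanced than C6-C9.

One quantity remains to be checked: the charge on the two atoms of the carbonyl. What sits on the oxygen at the saddle point? In rising order of the charge on O1 at the transition state: the 1,3-dioxolan-2-yl member, -0.48 e; the acetoxymethyl member, -0.45 e, and the difluoromethyl member, -0.44 e, and the dimethoxymethyl member, -0.44 e, and the oxazol-2-yl member, -0.43 e, about the same. And what sits on its carbon partner, the atom that meets C6? The calculation finds C9 with a charge of 0.13 e at the transition state of the 1,3-dioxolan-2-yl member, C9 with a charge of 0.14 e at the transition state of the dimethoxymethyl member and C9 with a charge of 0.13 e at the transition state of the difluoromethyl member. Beside these stand C9 with a charge of 0.13 e at the transition state of the oxazol-2-yl member and C9 with a charge of 0.15 e at the transition state of the acetoxymethyl member.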